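Let us begin with what you can read off the drawing. Here is the reaction as drawn: `Fc1ccccc1/[CH:7]=[S+:9]/[O-:1].FC(F)(F)[C:3]#[CH:5]>>Fc1ccccc1[C@H:7]1[S:9][O:1][CH:5]=[C:3]1C(F)(F)F`. Take the left-hand partner on its own, `Fc1ccccc1/[CH:7]=[S+:9]/[O-:1]`. C7 carries one hydrogen and a benzene ring, and that ring has a fluorine on the carbon next to the point of attachment. C7 is doubly bonded to S9. S9 carries the formal positive charge, and O1, attached to S9, carries the formal negative charge. Now the other partner, `FC(F)(F)[C:3]#[CH:5]`. C3 and C5 share a triple bond, C3 carries the trifluoromethyl group and C5 carries a hydrogen.

What do you find on the right-hand side? You find `Fc1ccccc1[C@H:7]1[S:9][O:1][CH:5]=[C:3]1C(F)(F)F`. Its ring has five members. It runs from C7 to S9, on to O1, C5 and C3, and back to C7. The benzene ring stays on C7 and the trifluoromethyl group stays on C3. Which bonds must change? C7-C3 is a new bond and O1-C5 is a new bond. C7-S9 drops to a single bond, and C3-C5 drops to a double bond. As drawn, from left to right, this step is a 1,3-dipolar cycloaddition of a sulfine (a thiocarbonyl oxide) to an alkyne.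

You now have the whole change in front of you, so let us take it from left to right. What does the path look like? The path runs in one stage. Energies come next, and bond orders with them. What follows is electronic energy at B3LYP-D3(BJ)/def2-SVP in the gas phase wherever nothing else is named, with each barrier counted from the complex of the two partners. Charges are IAO charges and bond orders are Wiberg bond orders in the IAO basis.

Keep your eye on two pairs of atoms, C7 with C3 and O1 with C5. In the calculation, 3% into the stretch of the path in which the bonds change, the electronic energy at B3LYP-D3(BJ)/def2-SVP in the gas phase stands at 6.5 kcal/mol above the complex of the two partners; C7-C3 is 2.68 Å long (bond order 0.06), O1-C5 is 2.42 Å long (0.09).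

Where does the transition state lie? The transition state comes at 38% of the stretch of the path in which the bonds change. Early or late, then? Judged by how far the bond changes have come, the transition state is early. How high is it? The calculation gives a barrier of 13.2 kcal/mol in electronic energy above the complex of the two partners at B3LYP-D3(BJ)/def2-SVP in the gas phase. Beside it stands a barrier of 20.3 kcal/mol in electronic energy above the complex of the two partners at ωB97M-V/def2-TZVP//B3LYP-D3(BJ)/def2-SVP in the gas phase.

Do O1-C5 and C7-C3 change together or one after the other? O1-C5 and C7-C3 are about equally far along at the transition state. Over the stretch as a whole, O1-C5 is half changed at 51% of the stretch of the path in which the bonds change, and C7-C3 is half changed at 54% of that stretch.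

Now look again at C7-C3 and O1-C5, this time beyond the transition state. On the computed path, 76% into the stretch of the path in which the bonds change, the electronic energy at B3LYP-D3(BJ)/def2-SVP in the gas phase stands at 17.9 kcal/mol below the complex of the two partners; C7-C3 is 1.93 Å long (bond order 0.78), O1-C5 is 1.53 Å long (0.94). At 76% of that stretch the path is not yet at its end: the energy there lies 43.2 kcal/mol above the minimum at the product end of the path. For the whole step the calculation finds a reaction energy in electronic energy between the minima at the two ends of the path at B3LYP-D3(BJ)/def2-SVP in the gas phase that comes to -61.1 kcal/mol. A basis as small as def2-SVP describes oxidised sulfur poorly. B3LYP-D3(BJ)/def2-SVP puts this step's reaction energy too low: on the same geometries ωB97M-V/def2-TZVP gives -53.4 kcal/mol.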